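Begin with what sits where in `C[Se@:5](=[O:7])[CH2:6]/[CH:2]=[CH:3]/c1cc(F)cc(F)c1`. Se5 carries a methyl group, the oxygen O7 and the methylene carbon C6. C6 is joined to C2, and C2 is double-bonded to C3. C3 bears an aryl ring with two fluorines on it. The whole step as drawn is `C[Se@:5](=[O:7])[CH2:6]/[CH:2]=[CH:3]/c1cc(F)cc(F)c1>>C[Se:5][O:7][C@@H:3](c1cc(F)cc(F)c1)[CH:2]=[CH2:6]`. On the right, O7 sits on C3 and Se5 keeps O7 and the methyl group, with C6 now a methylene end on C2. C3-O7 forms and C6-Se5 breaks. C2-C6 rises to a double bond, C3-C2 drops to a single bond, and Se5-O7 drops to a single bond. At the transition state the reacting atoms form a ring of five atoms.

As drawn, from left to right, this step is a [2,3]-sigmatropic rearrangement of an allylic sulfoxide or selenoxide (the Mislow-Evans type).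

From the structures one would expect the aryl group on C3 to help the forming carbon-oxygen bond. The forecaster thought the two ring fluorines would push the barrier up a little. It argued that a strong carbon-oxygen bond gained for a weak carbon-selenium bond should make the step release energy. The forecaster expected relief of the polarized selenium-oxygen double bond to add to that, and it judged that this would outweigh the lost conjugation between alkene and ring. The forecaster thought the missing medium would favour the less polar product further. It concluded that the step would have an easy climb and would run clearly downhill.

Now for real figures. Unless something else is named, an energy here is an electronic energy at ωB97M-V/def2-TZVP on geometries from B3LYP-D3(BJ)/def2-SVP in the gas phase and a barrier is counted from the reactant at its lowest located minimum. On that footing the step shows a barrier of 17.6 kcal/mol in electronic energy above the reactant at its lowest located minimum at ωB97M-V/def2-TZVP//B3LYP-D3(BJ)/def2-SVP in the gas phase. Concerning the height of the climb, the blind forecast of 13.0 kcal/mol for the barrier in electronic energy above the reactant at its lowest located minimum at ωB97M-V/def2-TZVP//B3LYP-D3(BJ)/def2-SVP in the gas phase lies 4.6 kcal/mol under the calculated value.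

That figure is bare electronic energy, and a chemist will want to see what the other kinds of energy do to it. With zero-point energy included, the step has a barrier of 16.9 kcal/mol in electronic energy with zero-point energy above the reactant at its lowest located minimum at ωB97M-V/def2-TZVP//B3LYP-D3(BJ)/def2-SVP in the gas phase. Enthalpy comes next, with a barrier of 16.7 kcal/mol in enthalpy above the reactant at its lowest located minimum at ωB97M-V/def2-TZVP//B3LYP-D3(BJ)/def2-SVP in the gas phase. Free energy brings a barrier of 17.2 kcal/mol in free energy (harmonic, 1 atm) above the reactant at its lowest located minimum at ωB97M-V/def2-TZVP//B3LYP-D3(BJ)/def2-SVP in the gas phase. The treatment of the low modes brings a barrier of 17.2 kcal/mol in free energy (low modes after Grimme, 1 atm) above the reactant at its lowest located minimum at ωB97M-V/def2-TZVP//B3LYP-D3(BJ)/def2-SVP in the gas phase.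

The standard state says which reference a free energy refers to: a fixed molar concentration for a dissolved species, a fixed pressure for a gas. On the molar standard state the harmonic treatment has a barrier of 17.2 kcal/mol in free energy (harmonic, 1 M) above the reactant at its lowest located minimum at ωB97M-V/def2-TZVP//B3LYP-D3(BJ)/def2-SVP in the gas phase. The low-mode treatment on that same standard state has a barrier of 17.2 kcal/mol in free energy (low modes after Grimme, 1 M) above the reactant at its lowest located minimum at ωB97M-V/def2-TZVP//B3LYP-D3(BJ)/def2-SVP in the gas phase.

Then there is the question of where the count starts. The minimum at the reactant end of the path is a starting point of its own, and from there the step has a barrier of 16.8 kcal/mol in electronic energy above the minimum at the reactant end of the path at ωB97M-V/def2-TZVP//B3LYP-D3(BJ)/def2-SVP in the gas phase.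

That leaves where the step leads. The step has a reaction energy that comes to -12.4 kcal/mol in electronic energy between the reactant and the product, each at its lowest located minimum at ωB97M-V/def2-TZVP//B3LYP-D3(BJ)/def2-SVP in the gas phase. The blind forecast of -12.0 kcal/mol for the reaction energy in electronic energy between the reactant and the product, each at its lowest located minimum at ωB97M-V/def2-TZVP//B3LYP-D3(BJ)/def2-SVP in the gas phase lies 0.4 kcal/mol over the calculated value and counts as a hit. The path has a reaction energy that comes to -13.3 kcal/mol in electronic energy between the minima at the two ends of the path at ωB97M-V/def2-TZVP//B3LYP-D3(BJ)/def2-SVP in the gas phase. The geometry method has a reaction energy that comes to -15.0 kcal/mol in electronic energy between the minima at the two ends of the path at B3LYP-D3(BJ)/def2-SVP in the gas phase.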